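`[Pd+:1]([c:4]1cncnc1C1CSC(=CC=1)C1=CC=CCS1)(<-[P:3](C1CCCCC1)(C1CCCCC1)C1CCCCC1)<-[OH:2][B-:5]([c:6]1ccc(cc1)F)(O)O`

What stays put across this step: the pyrimidine ring on Pd1 through C4, the pair of six-membered sulfur rings on the carbon beside C4, the oxygen O2 on both Pd1 and B5, and the fluorine para to C6. Here is the whole step, from the palladium boronate complex to the palladium diaryl complex, to read slowly, atom by atom.

`[Pd+:1]([c:4]1cncnc1C1CSC(=CC=1)C1=CC=CCS1)(<-[P:3](C1CCCCC1)(C1CCCCC1)C1CCCCC1)<-[OH:2][B-:5]([c:6]1ccc(cc1)F)(O)O>>[Pd:1]([c:4]1cncnc1C1=CC=C(C2SCC=CC=2)SC1)(<-[OH:2][B:5](O)O)(<-[P:3](C1CCCCC1)(C1CCCCC1)C1CCCCC1)[c:6]1ccc(cc1)F`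

The step is the transmetalation of an aryl boronate to palladium. Pd1 carries tricyclohexylphosphine through P3. At the start C6 is bound to B5 and already reaches the fourth site on Pd1. At the start B5 holds C6, O2 and two hydroxyl groups, four atoms in all; on the end side it holds O2 and those two hydroxyl groups. This is one step of the cycle, from a complex treated as formed. The bond Pd1-C6 is completed, and C6-B5 is lost. The neural network potential OrbMol v2 provided the structures and energies.

The forecaster read palladium as a square-planar centre and saw the four-membered ring of Pd1, O2, B5 and C6 as preorganised, with little reorganisation left to do. The step looked to the forecaster mainly like a shift of the electron pair of C6 from boron to palladium. The four-coordinate boronate made C6 a good nucleophile, the para fluorine took only slightly from that, and the electron-poor pyrimidine ring made the metal more electrophilic. Against this, the forecaster weighed C6 having to settle opposite the strong phosphine donor, along with the strain in the four-membered ring, and judged the barrier real but modest. The cyclohexyl groups and the large substituent beside C4 seemed to add some crowding while also pushing the aryl group towards the metal. The forecaster pictured B5 turning into a neutral trigonal boric acid held through O2 as a weak donor, with Pd1-O2 stretching, and placed the saddle point fairly central to slightly early.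

Now the calculation. Barriers start from the starting form, in gas-phase electronic energy, except where stated. This step has a 13.6 kcal/mol barrier in electronic energy, and the same climb comes to a barrier of 13.2 kcal/mol in free energy at 298 K, low modes treated after Grimme. The barrier comes from a single starting conformer. The guess for the barrier in electronic energy, 10.0 kcal/mol, was 3.6 kcal/mol too low. The end minus the start is 0.6 kcal/mol in electronic energy, too little to call one the lower; in free energy at 298 K, end minus start is -0.6 kcal/mol.

Next, the saddle point itself. At the top the four atoms on Pd1 pair off, C6 across from P3 and O2 across from C4. At the outset Pd1-C6 is 2.35 Å, at the top 2.16 Å, at the finish 2.04 Å. The guess for the forming bond at the transition state, 2.28 Å, proved 0.12 Å too long. At the outset C6-B5 is 1.65 Å, at the top 2.02 Å. On the breaking bond at the transition state the forecaster gave 1.84 Å, which is 0.18 Å too short.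

Keep going around the four-membered ring. At the outset B5-O2 is 1.55 Å, at the top 1.47 Å, at the finish 1.40 Å, and the total of the angles between the oxygens at B5 moves from 329° through 342° at the top to 360°. Pd1-O2 is 2.13 Å at the outset and 2.15 Å at the top; the angle C4-Pd1-O2 reads 170° at the top, against 172° at the outset and 172° at the finish. The potential stands in for ωB97M-V/def2-TZVPD.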